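Which bonds does this step make, and between which atoms? In `C/[CH:1]=[N+:4](/C)[O-:6].FC(F)(F)[N:5]=[CH2:8]>>C[C@@H:1]1[N:4](C)[O:6][CH2:8][N:5]1C(F)(F)F`, C1 of the left-hand molecule carries a methyl group and a hydrogen, N4 beside it carries another methyl group and O6, N5 of the right-hand molecule carries the trifluoromethyl group, and C8 is a methylene end. The step drawn here, read from left to right, is a 1,3-dipolar cycloaddition of a nitrone to an imine. The nitrone has its double bond between C1 and N4, with a formal positive charge on N4 and a formal negative charge on O6. The imine has its double bond between N5 and C8. The product side holds one neutral molecule, a five-membered ring of C1, N4, O6, C8 and N5, with two nitrogens, one oxygen and two carbons. C1-N5 forms, joining the carbon end of the nitrone to the nitrogen of the imine. O6-C8 is the other new bond, joining the nitrone oxygen to the methylene carbon. C1-N4 drops to a single bond, and N5-C8 drops to a single bond. Both formal charges are gone on the product side. C1 bears four different neighbours in the ring product and is drawn with one defined configuration. Electronic energies in the gas phase are used throughout; each reaction energy is taken between the separate, relaxed molecules of the two sides; one set of geometries, optimised at B3LYP-D3(BJ)/def2-SVP, serves both levels. This step's reaction energy reads -28.3 kcal/mol at B3LYP-D3(BJ)/def2-SVP and -29.7 kcal/mol at ωB97M-V/def2-TZVP: the reaction energy shifts by -1.4 kcal/mol. Within the class, over 73 counted steps, the same change of level shifts the reaction energy by -2.9 kcal/mol in the median, by -5.4 kcal/mol to -1.5 kcal/mol in eight of ten; this step, one of those counted, lies over that span. On a further step of the class, its reaction energy at B3LYP-D3(BJ)/def2-SVP less 2.9 kcal/mol stands for the one at ωB97M-V/def2-TZVP, give or take 2.5 kcal/mol (how far that span reaches from its median); that margin is on the change of level alone. For this step the rule yields -28.3 kcal/mol less 2.9 kcal/mol, that is -31.2 kcal/mol, against -29.7 kcal/mol at ωB97M-V/def2-TZVP; the difference, 1.5 kcal/mol, is inside the margin; a step beyond the span's end nearer the median can still lie inside the margin, which is the span's longer side.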